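A: Take the step as drawn, `O(c1ccc(C(=O)[C:2](c2ccccc2)=[CH2:1])c(OC)c1)C.C1CCCC[CH:4]1>>c1c(c(C(=O)[C:2](c2ccccc2)[CH2:1][CH:4]2CCCCC2)ccc1OC)OC`. C1 is the bare methylene end of the alkene. C2 bears a phenyl ring and a carbonyl group, and that carbonyl is joined to a ring carrying two methoxy groups. C4 is the radical carbon of the cyclohexyl radical.

B: Which bonds change?

A: C1-C4 forms, and C1-C2 falls to a single bond. In the product the radical carbon is C2.

B: What kind of step is that?

A: As drawn, the step is an addition of a carbon radical to the methylene carbon of an alkene that bears a carbonyl group.

B: What barrier would the structures suggest?

A: The forecaster reasoned that the electron-rich radical would suit the electron-poor alkene. It also expected a clearly exothermic addition with an early transition state, and it thought both points meant a low barrier.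

B: Anything pushing the other way?

A: The forecaster argued that the methoxy groups would weaken the carbonyl as an acceptor. It also expected the phenyl ring and the carbonyl group to conjugate only partly at the transition state. Contact between the partners should be partly lost there as well, and that loss should raise the barrier.

B: And the forming bond?

A: An early transition state should keep C1-C4 long.

B: What does the saddle point look like in the calculation?

A: It shows C1-C4 at 2.39 Å at the saddle point and C1-C2 measuring 1.35 Å in the transition state. Beside them stand C1-C2 measuring 1.33 Å at the reactant end, C1-C2 measuring 1.50 Å in the path's last minimum and C1-C4 measuring 1.55 Å at the end of the path. The blind guess of 2.32 Å for C1-C4 at the saddle turned out 0.07 Å too short.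

B: How high does the barrier lie?

A: The measure is gas-phase electronic energy, from the complex of both partners. The origin of the energies and structures is a neural network potential, OrbMol v2. This addition has a barrier that comes to 3.1 kcal/mol. The blind guess of 6.5 kcal/mol for the barrier ended up 3.4 kcal/mol too high. The barrier starts from one arrangement and conformer of the partners, and a lower one may exist.

B: Where does the step finish?

A: The calculation closes it with a reaction energy of -33.3 kcal/mol between the path's two minima. The potential imitates ωB97M-V with def2-TZVPD.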